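At the reactant end of the path stands `C[c:7]1[nH][c:1](N)[n:6][cH:2]1`, a ring of five atoms. C7 carries a methyl group and is bonded to C2 and to the ring nitrogen that bears a hydrogen. C1 carries an amino group and sits between that same nitrogen and N6. N6 is in turn bonded to C2, which closes the ring. C1 and C7 are both neighbours of the hydrogen-bearing nitrogen, and there is as yet no bond from one to the other.

The product is `C[C:7]12N[C:1]1(N)[N:6]=[CH:2]2`. Here C1-C7 forms, a new bond across the ring. C1, C7 and the nitrogen that lies between them then make a ring of three atoms, while C1, C7, C2 and N6 make a ring of four. The two small rings share the new bond. In the drawing, C2 and N6 are now joined by a double bond, and C1 and C7 each hold four single bonds.

What is open? How high does the energy stand along the way, where on the path does the transition state lie, and how long is C1-C7 at that place and near the product end?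

Two conventions are needed to follow the path. For the bonds, bond orders are Wiberg bond orders in the IAO basis. For the energies, unless something else is named, an energy here is an electronic energy at B3LYP-D3(BJ)/def2-SVP in the gas phase, and a barrier is counted from the minimum at the reactant end of the path.

The thing to watch in the molecule is the distance from C1 to C7, with the ring nitrogen as the third corner of the triangle that is closing. Where does the top of the path lie? The calculation places it so that the transition state lies at 44% of the stretch of the path in which the bonds change.

How do C1 and C7 stand at that place, and how much of a bond do they share? In the calculation, 44% into the stretch of the path in which the bonds change, the electronic energy at B3LYP-D3(BJ)/def2-SVP in the gas phase stands at 97.3 kcal/mol above the minimum at the reactant end of the path; C1-C7 is 1.73 Å long (bond order 0.51).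

How far have the bond changes come there, weighed over the whole stretch? According to the calculation, judged by how far the bond changes have come, the transition state is central. For the new bond alone the calculation finds that C1-C7 reaches half of its change at 42% of the stretch of the path in which the bonds change.

Does the path hold a resting place on the way, or does it run through in one go? By the calculation, the path has a single stage.

How high, then, is the climb from the five-membered ring to the top? The calculation gives a barrier of 97.3 kcal/mol in electronic energy above the minimum at the reactant end of the path at B3LYP-D3(BJ)/def2-SVP in the gas phase. On the same geometries, a second level of theory gives a barrier of 92.8 kcal/mol in electronic energy above the minimum at the reactant end of the path at ωB97M-V/def2-TZVP//B3LYP-D3(BJ)/def2-SVP in the gas phase.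

What remains is the product side of the top. The place to look is again the edge shared by the two small rings, now close to the end of the stretch. How long is the new bond there, what is its bond order, and where does the energy stand? The calculation finds that 94% into the stretch of the path in which the bonds change, the electronic energy at B3LYP-D3(BJ)/def2-SVP in the gas phase stands at 90.9 kcal/mol above the minimum at the reactant end of the path; C1-C7 is 1.53 Å long (bond order 0.84).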